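Student: How do these two molecules join into one ring, and where on the way does the barrier stand?

Tutor: Let us take it slowly and start at the reactant end, with the two molecules as they are drawn. With labels on the reacting atoms, the reaction is `CC[C:1]#[N+:5][N-:2]C.C1CC1[C:4]#[CH:8]>>CC[c:1]1[n:5][n:2](C)[cH:8][c:4]1C1CC1`. As drawn, from left to right, this step is a 1,3-dipolar cycloaddition of a nitrile imine to an alkyne.

Now read the left side atom by atom. One molecule is a short chain. C1 carries an ethyl group and is joined by a triple bond to N5, which bears the formal plus charge. N5 is joined to N2, which bears the formal minus charge and a methyl group. The other molecule has a triple bond between C4 and C8. C4 carries a cyclopropyl group, and C8 carries a hydrogen.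

Then read the right side. The molecule there has a five-membered ring. That ring runs through C1, N5, N2, C8 and C4, and the ethyl, methyl and cyclopropyl groups stay on the atoms that held them. Set the two sides next to each other and you can see two new bonds: C1-C4 forms, and N2-C8 forms. C1-N5 and C4-C8 are drawn as triple bonds on the left and as ring bonds on the right.

Keep in mind that energies are given in electronic energy at B3LYP-D3(BJ)/def2-SVP in the gas phase and a barrier is counted from the complex of the two partners, unless something else is named. Also, bond orders are Wiberg bond orders in the IAO basis.

Now follow the path from the reactant end. Where does the transition state lie? The transition state is reached at 21% of the stretch of the path in which the bonds change. The two pairs to watch are C1-C4 and N2-C8, and at 21% of the stretch of the path in which the bonds change, the electronic energy at B3LYP-D3(BJ)/def2-SVP in the gas phase is 12.2 kcal/mol above the complex of the two partners, with C1-C4 at 2.35 Å (bond order 0.21), N2-C8 at 2.41 Å (0.20).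

How high is that barrier? The climb comes out as a 12.2 kcal/mol barrier in electronic energy above the complex of the two partners at B3LYP-D3(BJ)/def2-SVP in the gas phase. Beside it stands a 13.4 kcal/mol barrier in electronic energy above the complex of the two partners at ωB97M-V/def2-TZVP//B3LYP-D3(BJ)/def2-SVP in the gas phase.

And how far have C1-C4 and N2-C8 changed at that saddle point, taken as a pair? At the transition state the two forming bonds stand, on average, at 16% of their change in bond order; under 40% counts as early and over 60% as late, so it is early; the per cent of the stretch measures something else, the place on the way. The path runs in one stage.

What do C1-C4 and N2-C8 look like at the close of the stretch in which the bonds change? At 100% of the stretch of the path in which the bonds change, the electronic energy at B3LYP-D3(BJ)/def2-SVP in the gas phase is 85.3 kcal/mol below the complex of the two partners, with C1-C4 at 1.47 Å (bond order 1.21), N2-C8 at 1.41 Å (1.20). At 100% of that stretch the path is not yet at its end: the energy there lies 17.4 kcal/mol above the minimum at the product end of the path. The calculation gives a -102.7 kcal/mol reaction energy in electronic energy between the minima at the two ends of the path at B3LYP-D3(BJ)/def2-SVP in the gas phase.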